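Student: How high is the barrier of this step, and what does that one number stand for?

Tutor: Start with the drawing: `COC(=O)[CH:8]=[N+:4]=[N-:6].COC(=O)CC[C:5]#[CH:1]>>COC(=O)CC[C:5]1=[CH:1][N:6]=[N:4][C@H:8]1C(=O)OC`. C8 carries one hydrogen and an ester group, and N6 is the terminal nitrogen of the diazo unit. In the other molecule, C1 is the alkyne end with its hydrogen, while C5 carries a chain of two methylene groups that ends in a second ester group. A new bond C8-C5 forms and a new bond N6-C1 forms, so a ring of five atoms closes. C8-N4 drops to a single bond. As drawn, from left to right, this step is a 1,3-dipolar cycloaddition of a diazo compound to an alkyne.

Before any calculation, what could be said from these structures? The forecaster reasoned that two new single bonds would come at the cost of one pi bond of the alkyne and the pi character of the diazo unit, so the step should be strongly downhill. It reasoned that C8 would lose the conjugation it enjoyed in the dipole, which should trim that gain. The forecaster judged the electronic match of the partners to be weak because the alkyne's ester would be too remote to activate it. It thought the linear alkyne would also have to bend at both ends, which should add to the climb.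

Now for the energies. For everything that comes, energies are given in electronic energy at ωB97M-V/def2-TZVP//B3LYP-D3(BJ)/def2-SVP in the gas phase and a barrier is counted from the separated molecules, unless something else is named. The calculation arrives at a barrier that comes to 19.3 kcal/mol above the separated molecules, in electronic energy at ωB97M-V/def2-TZVP//B3LYP-D3(BJ)/def2-SVP in the gas phase. The blind forecast of 18.0 kcal/mol for the barrier in electronic energy above the separated molecules at ωB97M-V/def2-TZVP//B3LYP-D3(BJ)/def2-SVP in the gas phase proved 1.3 kcal/mol too low, which counts as a hit.

Next, ask where the count begins. The two molecules can stand apart, or they can sit in the complex that they form, and that complex is a zero of its own. Start the count there and the same saddle point carries a barrier that comes to 25.3 kcal/mol above the complex of the two partners, in electronic energy at ωB97M-V/def2-TZVP//B3LYP-D3(BJ)/def2-SVP in the gas phase.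

The method that optimised the geometries has its own gap between the two zeros. Counted from the complex of the two partners the barrier in electronic energy at B3LYP-D3(BJ)/def2-SVP in the gas phase is 9.8 kcal/mol higher than counted from the separated molecules. The depth of the complex is no sharp number here: in a double-zeta basis close partners borrow each other's basis functions, and that lowers both the complex and the transition state by a few kcal/mol against the separated molecules.

Now return to the separated molecules, keep the structures, and change only the method behind the energy. With the saddle point and the minima on both sides kept as optimised at B3LYP-D3(BJ)/def2-SVP, the barrier in electronic energy above the separated molecules in the gas phase comes to 12.8 kcal/mol at B3LYP-D3(BJ)/def2-SVP, 21.6 kcal/mol at M06-2X/def2-TZVP, 19.8 kcal/mol at ωB97X-D/6-311+G(d,p), 22.2 kcal/mol at ωB97X-D/def2-TZVP and 19.3 kcal/mol at ωB97M-V/def2-TZVP. Each of these can also be read as a shift. Set against B3LYP-D3(BJ)/def2-SVP, M06-2X/def2-TZVP//B3LYP-D3(BJ)/def2-SVP raises the barrier, counted from the separated molecules, by 8.8 kcal/mol; both barriers are in electronic energy in the gas phase. Next, set against B3LYP-D3(BJ)/def2-SVP, ωB97X-D/6-311+G(d,p)//B3LYP-D3(BJ)/def2-SVP raises the barrier, counted from the separated molecules, by 7.0 kcal/mol; both barriers are in electronic energy in the gas phase. Then, set against B3LYP-D3(BJ)/def2-SVP, ωB97X-D/def2-TZVP//B3LYP-D3(BJ)/def2-SVP raises the barrier, counted from the separated molecules, by 9.4 kcal/mol; both barriers are in electronic energy in the gas phase.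

That leaves the question of where the step leads. The path ends with a reaction energy of -42.3 kcal/mol between the minima at the two ends of the path, in electronic energy at ωB97M-V/def2-TZVP//B3LYP-D3(BJ)/def2-SVP in the gas phase. The same path carries a reaction energy of -38.2 kcal/mol between the minima at the two ends of the path, in electronic energy at B3LYP-D3(BJ)/def2-SVP in the gas phase. The step also has a reaction energy of -50.3 kcal/mol between the separate, relaxed molecules of the two sides, in electronic energy at ωB97M-V/def2-TZVP//B3LYP-D3(BJ)/def2-SVP in the gas phase. The blind forecast of -38.0 kcal/mol for the reaction energy in electronic energy between the separate, relaxed molecules of the two sides at ωB97M-V/def2-TZVP//B3LYP-D3(BJ)/def2-SVP in the gas phase proved 12.3 kcal/mol too high.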